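How far has each carbon-nitrogen bond travelled when this azide stands at its saddle point, and what does the climb there cost? Here is the step as drawn: `CC(C)(C)/[CH:2]=[CH:5]\[CH2:1][N:7]=[N+:3]=[N-:4]>>CC(C)(C)[C@H:2]([CH:5]=[CH2:1])[N:4]=[N+:3]=[N-:7]`. The step drawn here, read from left to right, is a [3,3]-sigmatropic shift of an allylic azide (Winstein rearrangement).

Read the two sides atom by atom. On the left, C1 is a methylene carbon that carries the azide through N7, and C5 joins it to C2 by a single bond on one side and a double bond on the other. The tert-butyl group sits on C2. On the right, the terminal nitrogen N4 is bound to C2, and C1 is the methylene end of a vinyl group. So N4-C2 forms and N7-C1 breaks, while C1-C5 rises to a double bond and C5-C2 drops to a single bond. The three nitrogens stay linked as N7, N3, N4 on both sides, and their bonds are drawn alike.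

Two questions stay open from the drawing. Do the two carbon-nitrogen bonds reach the same stage at the saddle point? And what becomes of the charge on C2, the atom with the tert-butyl group?

Begin with geometry. The optimised saddle point, with a single imaginary frequency of 313i cm-1, has N4-C2 at 2.15 Å and N7-C1 at 2.10 Å at the transition state. For scale, take N7-C1 at 1.49 Å at the reactant end of the path and N4-C2 at 1.48 Å at the product end of the path.

Which bond has come further? Charges are IAO charges and bond orders are Wiberg bond orders in the IAO basis, at B3LYP-D3(BJ)/def2-SVP. At the transition state, N4-C2 is less advanced than N7-C1. In figures, N4-C2 has made 34% of its change in bond order at the transition state, and N7-C1 has made 61% of its change in bond order. Where does that place the saddle point between reactant and product? On average the two forming and breaking bonds stand at 48% of their change in bond order, and this is a central transition state. The path runs in one stage.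

Along the three carbons, the saddle point carries a bond order of 1.48 for C1-C5 at the transition state and a bond order of 1.44 for C5-C2. Now the charge question: set C2 with a charge of -0.12 e at the reactant end of the path beside C2 with a charge of -0.02 e at the transition state. Its incoming partner shows N4 with a charge of -0.21 e at the reactant end of the path and N4 with a charge of -0.31 e at the transition state.

How high is the climb? Barriers are counted from the reactant at its lowest located minimum; unless something else is named they are given in electronic energy, in the gas phase, at PBE0-D3(BJ)/def2-TZVP//B3LYP-D3(BJ)/def2-SVP. The calculation puts before you a barrier in electronic energy above the reactant at its lowest located minimum at PBE0-D3(BJ)/def2-TZVP//B3LYP-D3(BJ)/def2-SVP in the gas phase that comes to 25.4 kcal/mol. And where does the step end? Its balance is a reaction energy in electronic energy between the separate, relaxed molecules of the two sides at PBE0-D3(BJ)/def2-TZVP//B3LYP-D3(BJ)/def2-SVP in the gas phase that comes to -3.0 kcal/mol.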